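The forecaster could see the drawn structures, the bonds that change, the level and the medium; it could see no number of the calculation. The step as drawn is `CS(=O)(=O)[N:6]=[N+:9]=[N-:7].CC(=O)O[CH:1]=[CH2:8]>>CC(=O)O[C@@H:1]1[N:7]=[N:9][N:6](S(C)(=O)=O)[CH2:8]1`. The step drawn here, read from left to right, is a 1,3-dipolar cycloaddition of an azide to an alkene. Partner A is `CS(=O)(=O)[N:6]=[N+:9]=[N-:7]`, which bears N6, N7 and N9, and partner B is `[CH2:8]=[CH:1]OC(C)=O`, which bears C1 and C8. In partner A the sulfonyl group stands on N6, and N9 stands between N6 and the terminal N7. In partner B the ester oxygen stands on C1, and C8 is the unsubstituted end of the double bond. Two bonds form, N6-C8 and N7-C1. C8-C1 drops to a single bond and N6-N9 drops to a single bond. The product is a five-membered ring of three nitrogens and two carbons.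

The forecaster reasoned that the sulfonyl group would pull electron density out of the azide and lower its empty orbitals. It expected the alkene to supply the filled orbital and the azide the empty one. The forecaster reasoned that the ester oxygen would donate into the double bond and that the filled orbital should be largest on C8. It mistakenly thought the empty orbital of the azide should be largest on N6, though in an azide that orbital is larger on the terminal nitrogen, here N7. The forecaster concluded that N6-C8 should be short and clearly the more advanced bond at the transition state. The forecaster argued that C1 could carry developing positive character, and that N7-C1 should trail and stay long. The forecaster reasoned that a good donor-acceptor match should keep the electronic cost in check. It expected the lost translational and rotational entropy to push the free energy barrier up. The forecaster judged that the transition state would be central, with both bonds partly formed and the ring still open.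

Now the saddle point. The optimised structure has a single imaginary frequency of 414i cm-1, and of the stretching of the two forming bonds in the imaginary mode, N6-C8 makes up 47%. Its geometry holds N6-C8 measuring 2.12 Å at the transition state; the forecast of 2.10 Å for N6-C8 is 0.02 Å shorter than the calculated value and counts as a hit. For the other new bond the calculation has N7-C1 measuring 2.16 Å. The forecast of 2.40 Å for N7-C1 is 0.24 Å longer than the calculated value. N7-C1 at the transition state, 2.16 Å, is longer than N6-C8, 2.12 Å.

How far have the bonds come at this point? Charges are IAO charges and bond orders are Wiberg bond orders in the IAO basis, at B3LYP-D3(BJ)/def2-SVP. The new bonds show an N6-C8 bond order of 0.35 at the transition state and an N7-C1 bond order of 0.35. The remaining changing bonds show an N6-N9 bond order of 1.35, a C8-C1 bond order of 1.51 and an N9-N7 bond order of 2.13; this last bond is drawn as a double bond on both sides, but its computed order changes. The two forming bonds have made 36% of their change in bond order on average, with a synchronicity of 0.99 at the transition state. The blind forecast that the transition state would be central does not hold: the saddle point is early. Along the path the bonds change in one stage, and along the path N7-C1 and N6-C8 change together.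

The energies come next. Here the level is ωB97M-V/def2-TZVP//B3LYP-D3(BJ)/def2-SVP in the gas phase, energies are told in free energy (harmonic, 1 M) and a barrier is measured from the separated molecules, save where something else is named. From one end of the step to the other, the calculation places a -13.7 kcal/mol reaction energy in free energy (harmonic, 1 M) between the separate, relaxed molecules of the two sides at ωB97M-V/def2-TZVP//B3LYP-D3(BJ)/def2-SVP in the gas phase. What does the climb to the saddle point cost each partner? The electronic distortion energy of partner A at B3LYP-D3(BJ)/def2-SVP in the gas phase, 26.6 kcal/mol, is larger than that of partner B, 6.5 kcal/mol. Against these costs stands an electronic interaction energy of -18.3 kcal/mol between the two distorted partners at the transition state at B3LYP-D3(BJ)/def2-SVP in the gas phase. The 26.6 kcal/mol of electronic energy to distort partner A, the 6.5 kcal/mol of electronic energy to distort partner B and the electronic interaction energy of -18.3 kcal/mol between them add up to the barrier of 14.8 kcal/mol in electronic energy above the separated molecules at B3LYP-D3(BJ)/def2-SVP in the gas phase. The step carries a 33.1 kcal/mol barrier in free energy (harmonic, 1 M) above the separated molecules at ωB97M-V/def2-TZVP//B3LYP-D3(BJ)/def2-SVP in the gas phase. The blind forecast of 27.0 kcal/mol for the barrier in free energy (harmonic, 1 M) above the separated molecules at ωB97M-V/def2-TZVP//B3LYP-D3(BJ)/def2-SVP in the gas phase lies 6.1 kcal/mol under the calculated value.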